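Look at the two reactions as they are drawn before you ask for any number. The amino member is `N[C:6](O)=[O:3].C[C:7](C)=[CH2:5]>>C[C:7]1(C)[O:3][C@:6](N)(O)[CH2:5]1`, and the methyl member is `C[C:6](O)=[O:3].C[C:7](C)=[CH2:5]>>C[C:6]1(O)[O:3][C:7](C)(C)[CH2:5]1`. The alkene `[CH2:5]=[C:7](C)C` is common to both. It offers a methylene end, C5, and a carbon with two methyl groups, C7. The other reactant offers a carbon-oxygen double bond, C6 to O3, and C6 also bears a hydroxyl group. What differs? Only the remaining group on C6: an amino group in `NC(=O)O`, a methyl group in `CC(=O)O`. You see that the varied group sits directly on a reacting atom.

Which bonds change? C5-C6 forms and C7-O3 forms. C7-C5 drops to a single bond, and C6-O3 drops to a single bond. The four reacting atoms make a ring of four at the transition state, and the product is one molecule with a four-membered ring that holds one oxygen.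

What would you guess from the drawings alone? The forecaster reasoned that C5 would attack C6 and that positive charge would build on C7 and negative charge on O3. It reasoned that the barrier should then depend on how readily C6 takes up electrons and on what the carbonyl group must give up when C6 turns tetrahedral. The forecaster argued that the nitrogen lone pair would delocalise into the carbonyl group and that this should stabilise the reactant. The amino group was thought to be too remote from C7 to help the charge there. The methyl member was expected to have the lower barrier, with a clear gap.

Now you need energies, with one convention: unless something else is named, an energy here is an electronic energy at B3LYP-D3/TZVP in the gas phase, and a barrier is counted from the separate reactants, each as the data set optimised it on its own. The energies are the RGD1 data set's own, at B3LYP-D3/TZVP; the set assigned each saddle point to its reaction with a trained classifier and reports no path followed from any of them at a DFT level; bond orders and charges are ours, at B3LYP-D3(BJ)/def2-SVP on the data set's geometries. The calculation gives this comparison of the two: the barrier in electronic energy at B3LYP-D3/TZVP in the gas phase (above the separate reactants, each as the data set optimised it on its own) of the amino member lies 2.3 kcal/mol above that of the methyl member. On the two barriers side by side: the blind forecast that the methyl member would have the lower barrier holds: the barrier in electronic energy at B3LYP-D3/TZVP in the gas phase (above the separate reactants, each as the data set optimised it on its own) for the amino member, 51.1 kcal/mol, is higher than that for the methyl member, 48.8 kcal/mol. On the size of the gap: the blind forecast of 5.0 kcal/mol for the gap by which the methyl member would lie below the other, both barriers taken in electronic energy at B3LYP-D3/TZVP in the gas phase (above the separate reactants, each as the data set optimised it on its own), came out 2.7 kcal/mol too large.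

Next, turn to the two saddle points, with a word on definitions: the charges are IAO charges and the bond orders are of Wiberg's kind, in the IAO basis, at B3LYP-D3(BJ)/def2-SVP on the data set's geometries. The varied group sits on C6. The bond to ask about is C5-C6: the share of its change in bond order that C6-C5 has made at the transition state of the methyl member, 54%, and the share of its change in bond order that C5-C6 has made at the transition state of the amino member, 56%, are about the same. And the bond to oxygen? There the calculation finds that the share of its change in bond order that O3-C7 has made at the transition state of the methyl member, 26%, and the share of its change in bond order that C7-O3 has made at the transition state of the amino member, 24%, are about the same. Within each member you can set the two new bonds side by side: C5-C6 is further along than C7-O3 at the transition state of the amino member, and at the transition state of the methyl member, O3-C7 is less advanced than C6-C5. On position, the transition state is early in both members.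

Where does the charge sit? On the substituted carbon, the charge on C6 at the transition state of the methyl member, 0.53 e, is more negative than that at the transition state of the amino member, 0.58 e. On the oxygen, the charge on O3 at the transition state of the methyl member, -0.67 e, and that at the transition state of the amino member, -0.67 e, are about the same. On the tertiary carbon, the charge on C7 at the transition state of the methyl member, 0.29 e, and that at the transition state of the amino member, 0.29 e, are about the same. What about the product side? The calculation finds that the reaction energy in electronic energy at B3LYP-D3/TZVP in the gas phase (between the molecules of the two sides, each as the data set optimised it on its own) for the amino member, 11.3 kcal/mol, is higher than that for the methyl member, 4.5 kcal/mol.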